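What happens when this boron compound meets this aldehyde, and how high is the barrier?

Start with the groups on the reacting atoms in `C1CO[B:4]([CH2:1][C:9]#[CH:2])O1.CC(=O)OC[CH:3]=[O:7]>>CC(=O)OC[C@H:3]([CH:2]=[C:9]=[CH2:1])[O:7][B:4]1OCCO1`. B4 sits in a five-membered ring with two oxygen atoms, and it also carries the methylene carbon C1. C1 is joined to the alkyne carbon C9, and C9 is triply bonded to C2, the end carbon, which bears a hydrogen. On the other side, C3 is the aldehyde carbon, double-bonded to O7, and its neighbour is a methylene group carrying the ester oxygen. Partner A is `[CH:2]#[C:9][CH2:1][B:4]1OCCO1`, which bears C1, C2, B4 and C9, and partner B is `CC(=O)OC[CH:3]=[O:7]`, which bears C3 and O7.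

As drawn, from left to right, this step is a propargylboration of an aldehyde, in which the far end of the triple bond takes the carbonyl carbon over a ring of six.

Now compare the two sides of the drawing. Two bonds form, C2-C3 and B4-O7, and one breaks, C1-B4. O7-C3 drops to a single bond, C9-C1 rises to a double bond, and C2-C9 goes from triple to double.

What does the saddle point look like? There the reacting atoms form a ring of six, and the optimised structure has C2-C3 at 2.23 Å and B4-O7 at 1.55 Å and C1-B4 at 1.73 Å at the transition state. Charges are IAO charges and bond orders are Wiberg bond orders in the IAO basis, at B3LYP-D3(BJ)/def2-SVP. How far has each of the three bonds come? C2-C3 has covered 28% of the way to its product bond order at the transition state. B4-O7 has covered 61% of the way to its product bond order, and C1-B4 has covered 27% of the way to its product bond order. As for the sequence, along the path B4-O7 changes before C1-B4. Is there an intermediate on the way, and where between reactant and product does the saddle point lie? The path runs in one stage, and the saddle point is early.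

Which partner gives electrons? Partner B has given up 0.12 e of charge at the transition state, and partner A has taken up 0.12 e of charge at the transition state.

What does it cost to bend each partner into shape, and how high is the climb? Energies are given in free energy (low modes after Grimme, 1 atm) at ωB97M-V/def2-TZVP//B3LYP-D3(BJ)/def2-SVP in the gas phase and a barrier is counted from the separated molecules, unless something else is named. For the bending, the electronic distortion energy of partner A at B3LYP-D3(BJ)/def2-SVP in the gas phase, 36.8 kcal/mol, is larger than that of partner B, 10.4 kcal/mol. Against that cost stands an electronic interaction energy of -46.5 kcal/mol between the two distorted partners at the transition state at B3LYP-D3(BJ)/def2-SVP in the gas phase. For the whole step, the calculation gives a barrier that comes to 22.6 kcal/mol in free energy (low modes after Grimme, 1 atm) above the separated molecules at ωB97M-V/def2-TZVP//B3LYP-D3(BJ)/def2-SVP in the gas phase. And where does the step end? It finishes with a reaction energy of -27.2 kcal/mol in free energy (low modes after Grimme, 1 atm) between the separate, relaxed molecules of the two sides at ωB97M-V/def2-TZVP//B3LYP-D3(BJ)/def2-SVP in the gas phase.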